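Question: what are the molecules of this step on each side, and which bonds between the labelled atoms are new or gone?

Answer: in `O=C[C:3]#[N+:7][S-:5].C[C:1](c1cccnc1)=[CH2:6]>>C[C@:1]1(c2cccnc2)[C:3](C=O)=[N:7][S:5][CH2:6]1`, a formyl group sits on C3, and a methyl group and a pyridyl ring sit on C1. The step drawn here, read from left to right, is a 1,3-dipolar cycloaddition of a nitrile sulfide to an alkene.

The nitrile sulfide carries a formal positive charge on N7 and a formal negative charge on S5, with C3 triple-bonded to N7 and N7 bonded to S5. The alkene has C1 double-bonded to C6, and C6 is a methylene end with two hydrogens and no other group. The pyridyl ring is joined to C1 through a ring carbon one carbon away from the ring nitrogen. The product is a single neutral molecule with a five-membered ring of three carbons, one nitrogen and one sulfur. Two bonds are new on the product side: C3-C1, which joins the nitrile carbon to the substituted alkene carbon, and S5-C6, which joins the sulfur to the methylene end. No bond breaks. C3-N7 is a double bond in the product, and C1-C6 drops to a single bond. C1 is a stereocentre in the product, drawn as one enantiomer.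

Reaction energies are differences between the separate, relaxed molecules of the two sides; all energies are electronic energies in the gas phase; the two levels differ in how the energy is computed, not in the structures: the geometries are those of B3LYP-D3(BJ)/def2-SVP. This step's reaction energy is -46.8 kcal/mol at B3LYP-D3(BJ)/def2-SVP and -43.5 kcal/mol at B3LYP-D3(BJ)/def2-TZVP; the shift is +3.3 kcal/mol. For this class (792 counted steps), the median shift is +3.6 kcal/mol, with eight of ten between +2.7 kcal/mol and +4.7 kcal/mol; among those counted, this step lies inside that span. As to a further step of the class, add 3.6 kcal/mol to the value at B3LYP-D3(BJ)/def2-SVP, and the result estimates that step's reaction energy at B3LYP-D3(BJ)/def2-TZVP; 1.1 kcal/mol is the margin, as far as that span reaches from the median; it is the shift's spread that the margin measures: how near either level comes to the true value is another matter. Applied to this step, the rule turns -46.8 kcal/mol into -43.2 kcal/mol (plus 3.6 kcal/mol); the value computed at B3LYP-D3(BJ)/def2-TZVP is -43.5 kcal/mol, 0.3 kcal/mol away, inside the margin. On the same geometries the more reliable ωB97M-V/def2-TZVP gives this step a reaction energy of -56.3 kcal/mol.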